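I start with what the forecaster could see. It had the drawn structures, the list of bonds that change, the level and the medium. It had no energy, no length and no bond order from the calculation. I keep that line clear before I go on.

Now the structures. The reaction is `F[C:8]([CH:4]=[CH2:9])=[CH2:7].O=C[CH:3]=[CH2:6]>>O=C[C@H:3]1[CH2:9][CH:4]=[C:8](F)[CH2:7][CH2:6]1`. For the names, partner A is `[CH2:9]=[CH:4][C:8](=[CH2:7])F`, which bears C4, C7, C8 and C9, and partner B is `[CH2:6]=[CH:3]C=O`, which bears C3 and C6. I read the labels. C8 bears the fluorine. C7 and C9 are the two ends of the four-carbon chain. C3 bears the aldehyde group, and C6 is the methylene end next to it. Two bonds form: C9-C3 forms and C7-C6 forms. In the same step C4-C8 rises to a double bond, while C3-C6, C4-C9 and C7-C8 drop from double to single bonds. The product is `O=C[C@H]1CC=C(F)CC1`, a ring of six carbons.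

Next, the reasoning from the structures alone. The forecaster reasoned that the aldehyde group would pull electrons out of the alkene and leave C6 as its most electron-poor carbon. It thought the fluorine on C8 would act as a weak lone-pair donor toward C7. The strongest contact was therefore expected between C7 and C6, and that bond should be the shorter of the two at the saddle point. The bond to the aldehyde-bearing carbon was expected to stay the longer one. The forecaster argued that the fluorine would shift the donor orbital of the diene neither strongly up nor strongly down. The barrier should then lie close to that of an unsubstituted diene with the same aldehyde. The forecaster also reasoned that two bonds would be closing between separate partners while the ring was still remote from its final geometry. It concluded that both distances would stay beyond normal bond lengths and that the transition state would come early.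

Now I turn to the calculation, one item at a time. Geometry comes before energy. The reacting atoms form a ring of six at the saddle point, endo, with the aldehyde's carbonyl group s-cis to the reacting double bond beside it. The optimised saddle point has C9-C3 measuring 2.60 Å at the transition state. On this distance, the forecast of 2.48 Å for C9-C3 came out 0.12 Å too short, which counts as a hit. I move to the other new bond. The same structure shows C7-C6 measuring 2.06 Å. The forecast of 2.10 Å for C7-C6 came out 0.04 Å too long, which counts as a hit. For scale I note the end of the path, which has C9-C3 measuring 1.54 Å at the product end of the path and C7-C6 measuring 1.53 Å.

Lengths are done. I want the height of the climb. One convention to fix: barriers are counted from the separated molecules; unless something else is named they are given in enthalpy, in the gas phase, at ωB97M-V/def2-TZVP//B3LYP-D3(BJ)/def2-SVP. The calculation gives an 18.9 kcal/mol barrier in enthalpy above the separated molecules at ωB97M-V/def2-TZVP//B3LYP-D3(BJ)/def2-SVP in the gas phase. Against that figure, the blind forecast of 19.0 kcal/mol for the barrier in enthalpy above the separated molecules at ωB97M-V/def2-TZVP//B3LYP-D3(BJ)/def2-SVP in the gas phase came out 0.1 kcal/mol too high, which counts as a hit.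

One question is left. How far along the path does the saddle point sit? I need bond orders for that, and a word on what they mean: charges are IAO charges and bond orders are Wiberg bond orders in the IAO basis, at B3LYP-D3(BJ)/def2-SVP. By that count, C9-C3 has made 20% of its change in bond order at the transition state, and C7-C6 has made 45% of its change in bond order. Over the pair, the two forming bonds have made 33% of their change in bond order on average. As to the position on the path, the blind forecast that the transition state would be early holds: the saddle point is early.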